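How do these two molecules join, and what can I say about the barrier of the step?

Let us start with what sits at the reacting atoms in the drawing: `COc1ccc([C:4]#[N+:2][CH2-:6])cc1.C[Se][CH:1]=[CH2:9]>>COc1ccc([C:4]2=[N:2][CH2:6][C@H:1]([Se]C)[CH2:9]2)cc1`.

The step drawn here, read from left to right, is a 1,3-dipolar cycloaddition of a nitrile ylide to an alkene.

In the ylide, C4 carries a benzene ring with a methoxy group para to it, and C4 is triple-bonded to N2, which bears the formal positive charge. N2 is joined to C6, a methylene carbon with the formal negative charge. In the alkene, C1 holds one hydrogen and a selenium atom with a methyl group on it, and C9 is a methylene end, joined to C1 by the double bond.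

Two bonds form. C4-C9 joins the aryl-bearing carbon of the ylide to the methylene end of the alkene, and C6-C1 joins the methylene carbon of the ylide to the selenium-bearing carbon. C9-C1 drops to a single bond. The triple bond at C4 appears in the product as a double bond to N2, and neither formal charge remains. The atoms C4, N2, C6, C1 and C9 make up a five-membered ring in `COc1ccc([C:4]2=[N:2][CH2:6][C@H:1]([Se]C)[CH2:9]2)cc1`, and C1 is drawn there with a defined configuration.

Barriers are heights above the separated molecules; the barriers told here are electronic energies, all at B3LYP-D3(BJ)/def2-SVP; a solvent model enters by single points alone, on the geometries optimised in the gas phase. For this step a barrier of 4.3 kcal/mol in the gas phase stands beside one of 5.7 kcal/mol in a conductor-like polarizable continuum model of acetonitrile: a change of +1.4 kcal/mol. In the class as counted, 166 steps, the same change of medium shifts the barrier by +1.8 kcal/mol in the median, and by +0.8 kcal/mol to +2.7 kcal/mol in eight of ten; this step is one of the counted; it lies within that span. As for a further step of this class, the estimate of the barrier in the conductor-like model of acetonitrile is the value in the gas phase plus 1.8 kcal/mol; the margin that goes with the estimate is 1.0 kcal/mol, the farthest that the span runs from its median; the margin is as wide as the shift scatters in the class and says nothing of a model's accuracy; with 1.0 kcal/mol of margin on 1.8 kcal/mol, eight cases of ten share the sign of the shift, while its size runs from +0.8 kcal/mol to +2.7 kcal/mol. Worked through for this step, 4.3 kcal/mol plus 1.8 kcal/mol equals 6.1 kcal/mol, beside 5.7 kcal/mol computed in the conductor-like model of acetonitrile, and that leaves 0.4 kcal/mol, inside the margin; had nothing been added, 1.4 kcal/mol would lie between the two.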